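`COC[N:1]=[N+:9]=[N-:2].CC(=O)[C:7](C)=[CH2:3]`

How high is the barrier for adding an organic azide to one and the same ketone when the group on N1 changes across four members, and which other quantity changes from member to member along with it?

The ring in which the bonds change has five atoms, N1, N9, N2, C3 and C7, and the methoxymethyl member draws it in this reaction: `COC[N:1]=[N+:9]=[N-:2].CC(=O)[C:7](C)=[CH2:3]>>COC[N:1]1[N:9]=[N:2][CH2:3][C@:7]1(C)C(C)=O`. The three nitrogens come from the azide, a chain with N9 in the middle, N1 at the end that bears the group and N2 at the free end. The two carbons come from the double bond C7-C3 of the ketone `[CH2:3]=[C:7](C)C(C)=O`, the same molecule in all four members. C3 is its methylene end, and C7 bears a methyl group and the acetyl group. Two bonds form: N1-C7 and N2-C3. C7-C3 drops to a single bond. N1-N9 also drops to a single bond. The product of this member is `COC[N:1]1[N:9]=[N:2][CH2:3][C@:7]1(C)C(C)=O`, a ring of five atoms in which C7 keeps its methyl group and its acetyl group and stands beside N1. The ethyl member closes the same ring in the same way: `CC[N:1]=[N+:9]=[N-:2].CC(=O)[C:7](C)=[CH2:3]>>CC[N:1]1[N:9]=[N:2][CH2:3][C@:7]1(C)C(C)=O`. The bonds that form and the size of the ring are shared by all four members, and the ketone side of the drawing stays the same throughout.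

What differs is the group on N1, and it stands directly on a reacting atom. The four azides are `COC[N:1]=[N+:9]=[N-:2]` with the methoxymethyl group, `CC[N:1]=[N+:9]=[N-:2]` with the ethyl group, `C=CC[N:1]=[N+:9]=[N-:2]` with the allyl group and `C[N:1]=[N+:9]=[N-:2]` with the methyl group. In the drawn product, the carbon attached to N1 is one bond from N1, two bonds from N9 and from C7, and three bonds from N2 and from C3. In all four azides a carbon is the atom attached to N1. In three of them this carbon is a methylene carbon that bears one further group: an oxygen in the methoxymethyl group, a methyl group in the ethyl group, and a carbon of a double bond in the allyl group. In the methyl group this carbon bears hydrogens alone.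

Drawn this way, the members fall into two pairs. The methyl and the ethyl groups hold carbon and hydrogen alone, joined by single bonds. The methoxymethyl and the allyl groups each hold a special feature two bonds from N1, an oxygen in one and a double bond in the other. What do the barriers do within and between these pairs?

Now the energies. The setting, unless another is named: electronic energy, ωB97M-V/def2-TZVP//B3LYP-D3(BJ)/def2-SVP, the gas phase, with a barrier measured from the separated molecules. Setting one member of each pair beside the other, the barrier in electronic energy above the separated molecules at ωB97M-V/def2-TZVP//B3LYP-D3(BJ)/def2-SVP in the gas phase for the methoxymethyl member, 18.1 kcal/mol, and that for the ethyl member, 17.1 kcal/mol, are about the same. The two members that remain are the allyl one and the methyl one, and for these the barrier in electronic energy above the separated molecules at ωB97M-V/def2-TZVP//B3LYP-D3(BJ)/def2-SVP in the gas phase for the allyl member, 18.2 kcal/mol, is higher than that for the methyl member, 17.0 kcal/mol. Over all four, the calculation finds a range of 1.2 kcal/mol between the lowest and the highest value of the barrier in electronic energy above the separated molecules at ωB97M-V/def2-TZVP//B3LYP-D3(BJ)/def2-SVP in the gas phase in the series.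

Which other quantity changes from member to member? Take one at a time, and begin with the energy of the whole reaction, from the two separate molecules to the closed ring. The ring closure comes to a reaction energy of -29.9 kcal/mol in electronic energy between the separate, relaxed molecules of the two sides at ωB97M-V/def2-TZVP//B3LYP-D3(BJ)/def2-SVP in the gas phase for the methoxymethyl member. Beside it stands a reaction energy of -29.4 kcal/mol in electronic energy between the separate, relaxed molecules of the two sides at ωB97M-V/def2-TZVP//B3LYP-D3(BJ)/def2-SVP in the gas phase for the ethyl member. The third value is a reaction energy of -28.4 kcal/mol in electronic energy between the separate, relaxed molecules of the two sides at ωB97M-V/def2-TZVP//B3LYP-D3(BJ)/def2-SVP in the gas phase for the allyl member. The last is a reaction energy of -29.7 kcal/mol in electronic energy between the separate, relaxed molecules of the two sides at ωB97M-V/def2-TZVP//B3LYP-D3(BJ)/def2-SVP in the gas phase for the methyl member.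

The next questions concern the saddle point itself, and for them by bond order is meant the Wiberg bond order in the IAO basis, by charge the IAO charge, at B3LYP-D3(BJ)/def2-SVP. How far along the path does it stand? In this series, the transition state is early in all four members.

How long are the two new bonds N1-C7 and N2-C3 at that point in each member? The optimised structures have N1-C7 at 2.17 Å and N2-C3 at 2.05 Å at the transition state of the methoxymethyl member, and N1-C7 at 2.18 Å and N2-C3 at 2.06 Å at the transition state of the ethyl member. The other pair has N1-C7 at 2.16 Å and N2-C3 at 2.06 Å at the transition state of the allyl member, and N1-C7 at 2.18 Å and N2-C3 at 2.07 Å at the transition state of the methyl member.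

Then the charges, one atom at a time, beginning where the group changes. What charge does N1 hold at the saddle point in each member? The calculation sets them out as follows: in rising order of the charge on N1 at the transition state: the methoxymethyl member, -0.23 e; the ethyl member, -0.20 e, and the methyl member, -0.20 e, and the allyl member, -0.19 e, about the same.

What of C7, the carbon that N1 is bonding to? The computed structures carry a charge of 0.02 e on C7 at the transition state of the methoxymethyl member, and a charge of 0.01 e on C7 at the transition state of the ethyl member. For the remaining pair there is a charge of 0.02 e on C7 at the transition state of the allyl member, and a charge of 0.01 e on C7 at the transition state of the methyl member.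

And N2, at the other end of the nitrogen chain, three bonds from the varied group in the drawn product? Here the calculation has a charge of -0.17 e on N2 at the transition state of the methoxymethyl member, and a charge of -0.18 e on N2 at the transition state of the ethyl member. The last two values are a charge of -0.18 e on N2 at the transition state of the allyl member, and a charge of -0.17 e on N2 at the transition state of the methyl member.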